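`O=S(=O)(c1ccccc1)[N:8]=[N+:6]=[N-:7].C=[C:4]=[CH2:3]>>C=[C:4]1[N:8](S(=O)(=O)c2ccccc2)[N:6]=[N:7][CH2:3]1`

`CSc1ccc([N:8]=[N+:6]=[N-:7])cc1.C=[C:4]=[CH2:3]>>C=[C:4]1[N:8](c2ccc(SC)cc2)[N:6]=[N:7][CH2:3]1`

The two reactions drawn here belong to one class: read from left to right, each is a 1,3-dipolar cycloaddition of an azide to an alkene.

The phenylsulfonyl member and the 4-(methylthio)phenyl member share one alkene partner and one reacting azide chain. The partner is allene, a chain of three carbons joined by two double bonds: C4 is the central carbon, C3 is one terminal methylene, and the other terminal methylene carries no label. The azide is a chain of three nitrogens: N8 bears the substituent, N6 stands in the middle with a formal positive charge, and N7 stands at the end with a formal negative charge. In both members two bonds form, N8-C4 and N7-C3, and no bond breaks as drawn. N8-N6 drops to a single bond, and C4-C3 drops to a single bond. The one group that is changed stands directly on N8, an atom of the new bond N8-C4. In the phenylsulfonyl member, N8 is bonded to the sulfur of a sulfonyl group, which also carries two oxygens and a phenyl ring. In the 4-(methylthio)phenyl member, N8 is bonded to a carbon of a benzene ring, and the methylthio group sits on the ring carbon opposite that one. Each product has a five-membered ring of N8, N6, N7, C3 and C4, with a double bond between N6 and N7. C3 is a ring methylene, and C4 bears the unlabelled methylene outside the ring through a double bond.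

For either member a barrier is the height above the separated molecules; at 1.0 kcal/mol or less a gap counts as too close to call; the barriers are given in electronic energy, in the gas phase; both levels use one set of geometries, optimised at B3LYP-D3(BJ)/def2-SVP. At B3LYP-D3(BJ)/def2-SVP one finds a barrier of 13.9 kcal/mol for the phenylsulfonyl member and of 15.5 kcal/mol for the 4-(methylthio)phenyl member: the two lie 1.6 kcal/mol apart, and the phenylsulfonyl member has the lower barrier. The phenylsulfonyl member comes to a barrier of 20.5 kcal/mol at ωB97M-V/def2-TZVP, the 4-(methylthio)phenyl member to one of 21.4 kcal/mol; at 0.9 kcal/mol apart the two are too close to call. With the change of level the phenylsulfonyl member's barrier moves by +6.6 kcal/mol and the 4-(methylthio)phenyl member's by +5.9 kcal/mol; the gap, the 4-(methylthio)phenyl member's barrier less the phenylsulfonyl member's, goes from +1.6 kcal/mol to +0.9 kcal/mol: a move of 0.7 kcal/mol. With 837 pairs of 758 reactions of this class counted, a single barrier moves by a median of 6.3 kcal/mol, the gap of a pair by a median of 0.4 kcal/mol, signs left aside; eight of ten gaps stay within 0.9 kcal/mol; of the 487 pairs with a called gap at B3LYP-D3(BJ)/def2-SVP the order is the same at ωB97M-V/def2-TZVP for 416, the other way round for none and too close to call for 71; the class's count takes in this pair too. With a further pair of the class in view, the gap at B3LYP-D3(BJ)/def2-SVP carries over to ωB97M-V/def2-TZVP as it is, within 0.9 kcal/mol in eight cases of ten; the barriers themselves move at least twice as far: 6.3 kcal/mol in the median against 0.4 kcal/mol; these numbers are on the change of level alone, not on how true either level is. Here the gap moves by 0.7 kcal/mol, which is within the allowance of 0.9 kcal/mol; the phenylsulfonyl member has the lower barrier at B3LYP-D3(BJ)/def2-SVP; at ωB97M-V/def2-TZVP the two are too close to call.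

How often such an estimate holds was counted on some computed cases of the class; for further cases it may hold less often.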